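A: `C=[C:5]([C:16](N)=O)/[CH:14]=[C:18](/N)[CH3:19]>>C=[C:5]=[CH:14][C:18](N)=[CH2:19].N[CH:16]=O` is the first reaction and `[CH3:4][CH2:11][OH:2].[NH2:13][O:12][CH:7]=[CH2:9]>>[CH2:4]=[CH2:11].[CH3:9]/[CH:7]=[O+:12]\[NH-:13].[OH2:2]` is the second reaction. Followed from electronic energy to free energy, do the two barriers keep the order and the distance with which they set out?

B: A question to hold on to. Begin with the structures. What goes into the first reaction?

A: A single chain, `C=[C:5]([C:16](N)=O)/[CH:14]=[C:18](/N)[CH3:19]`. C5 carries three things: a terminal methylene group by a double bond, the carbon C16 of a primary amide group, and C14. C14 is doubly bonded to C18. C18 bears an amino group and the methyl carbon C19, on which H19 stands.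

B: Which bonds change?

A: H19 leaves the methyl group: C19-H19 breaks and C16-H19 forms. C16-C5 breaks, and the amide carbon is off the chain. Along the chain C19-C18 rises to a double bond, C18-C14 drops to a single bond and C5-C14 rises to a double bond. At the transition state the reacting atoms form a ring of six atoms: H19, C19, C18, C14, C5 and C16.

B: And what is there at the end?

A: Two molecules. `N[CH:16]=O` is formamide, with the former H19 now on C16. `C=[C:5]=[CH:14][C:18](N)=[CH2:19]` keeps the amino group on C18. It has two cumulated double bonds at C5, one to the old methylene group and one to C14, and a methylene end at C19 where the methyl group was.

B: Now the second reaction.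

A: Two molecules go in. `[CH3:4][CH2:11][OH:2]` is ethanol, with the hydroxyl oxygen O2 on C11 and H4 on the methyl carbon C4. `[NH2:13][O:12][CH:7]=[CH2:9]` has a vinyl group, C9 doubly bonded to C7, on O12, and O12 carries the amino nitrogen N13 with H13.

B: What changes there?

A: Two hydrogens move. N13-H13 breaks and O2-H13 forms; C4-H4 breaks and H4-C9 forms. C11-O2 breaks, and the oxygen departs with both its hydrogens. C11-C4 rises to a double bond, C7-C9 drops to a single bond and C7-O12 rises to a double bond. Three molecules stand at the end: `[CH2:4]=[CH2:11]` is ethylene, `[OH2:2]` is water, and in `[CH3:9]/[CH:7]=[O+:12]\[NH-:13]` C9 is a methyl carbon, O12 is drawn with a positive formal charge and N13 with a negative one.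

B: Where are the two alike, read off the drawings, and where not?

A: In each a hydrogen goes from one carbon to another, double bonds shift along a chain, and several molecules come out. The first reaction cuts a carbon-carbon bond and draws no formal charge anywhere. The second reaction cuts a carbon-oxygen bond, moves a further hydrogen from nitrogen to oxygen, and ends with a product that is drawn with two formal charges.

B: And counted by molecules and hydrogens?

A: The second reaction starts from two molecules, the first reaction from one; in both a hydrogen is among the atoms whose bonds form or break. The drawings show that much else differs too.

B: From where are the barriers counted, and with what method?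

A: The first reaction's barriers are counted from the minimum at the reactant end of the path, the second's from the separated molecules; all stand at ωB97M-V/def2-TZVP on geometries from B3LYP-D3(BJ)/def2-SVP in the gas phase. The frequencies at B3LYP-D3(BJ)/def2-SVP give the zero-point and thermal terms; the temperature is 298.15 K.

B: Then each barrier through the five kinds of energy.

A: From electronic energy to free energy, the first reaction's barrier in kcal/mol reads 79.8, 74.9 (zero-point energy added), 74.9 (enthalpy), 75.3 (free energy, harmonic, 1 atm), 75.0 (free energy, low modes after Grimme, 1 M). For the second reaction, in kcal/mol: 80.4 in electronic energy, 75.2 with zero-point energy, 74.6 as an enthalpy, 87.3 as a free energy (harmonic, 1 atm), 85.5 as a free energy (low modes after Grimme, 1 M).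

B: What does zero-point energy do to each?

A: Adding zero-point energy moves the first reaction's barrier by -4.9 kcal/mol and the second's by -5.2 kcal/mol: about the same step in both.

B: Which single step is the greatest in size for each reaction?

A: The largest single step in size is zero-point energy in the first reaction, -4.9 kcal/mol, and the entropy term in the second, +12.7 kcal/mol.

B: How do the steps from enthalpy to free energy stand side by side?

A: Going from enthalpy to free energy (harmonic, 1 atm) moves the second reaction's barrier by +12.7 kcal/mol and the first reaction's by +0.4 kcal/mol: the second reaction's step is the higher by 12.3 kcal/mol.

B: What happens where the standard state changes?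

A: From 1 atm to 1 M: the second reaction's free-energy barrier, in which two molecules become one saddle point, falls by 1.9 kcal/mol at 298.15 K (RT ln 24.46); the first reaction's, in which one species goes in, stays as it is.

B: Back to the opening question, then.

A: The two barriers, within 1.0 kcal/mol of each other in electronic energy, lie 10.5 kcal/mol apart in free energy (low modes after Grimme, 1 M), the second reaction's the higher.

B: How do other pairs of this kind behave?

A: As in 100 of 100 pairs of this kind, the reaction from two molecules has the higher step from enthalpy to free energy. At the saddle point the two partners are one structure: what were free motions of two whole molecules are vibrations of one; that costs entropy, and so free energy at 298.15 K.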